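`FC(F)CC[S@@H+:9][SiH2-:4]`

A: Start with the reactant as drawn. S9 carries a positive formal charge and three partners: H9, Si4 and a three-carbon chain whose terminal carbon bears two fluorines. Si4 carries a negative formal charge and two hydrogens of its own, and its one link to the rest of the molecule is S9.

B: And the step itself? Which atom changes partners?

A: The reaction as drawn is `FC(F)CC[S@@H+:9][SiH2-:4]>>FC(F)CC[S:9][SiH3:4]`. Si4-H9 forms and S9-H9 breaks, so H9 passes from sulfur to silicon. The chain stays on S9, and the product shows no formal charges.

B: The step drawn here, read from left to right, is a shift of a hydrogen from sulfur to silicon in the Lewis adduct of a silylene with a single thiol molecule, the second half of the insertion into the S-H bond, computed in the gas phase.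

A: The saddle point and the minima on both sides were optimised at B3LYP-D3(BJ)/def2-SVP, and every other level here is a single point on those geometries.

B: Two questions stay open, then. How high is the barrier for carrying H9 across to Si4, and how far does that figure differ from one level to another?

A: Before any number: unless something else is named, an energy here is an electronic energy at B3LYP-D3(BJ)/def2-SVP in the gas phase and a barrier is counted from the reactant at its lowest located minimum.

B: Take the shifts first. What comes of keeping the functional and changing the basis set?

A: Set against B3LYP-D3(BJ)/def2-SVP, B3LYP-D3(BJ)/def2-TZVP//B3LYP-D3(BJ)/def2-SVP raises the barrier, counted from the reactant at its lowest located minimum, by 1.5 kcal/mol; both barriers are in electronic energy in the gas phase.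

B: And with another functional and another basis set at once?

A: Set against B3LYP-D3(BJ)/def2-SVP, M06-2X/6-31G(d)//B3LYP-D3(BJ)/def2-SVP raises the barrier, counted from the reactant at its lowest located minimum, by 3.4 kcal/mol; both barriers are in electronic energy in the gas phase.

B: What about a third functional on the original basis set?

A: Set against B3LYP-D3(BJ)/def2-SVP, ωB97X-D/def2-SVP//B3LYP-D3(BJ)/def2-SVP raises the barrier, counted from the reactant at its lowest located minimum, by 1.4 kcal/mol; both barriers are in electronic energy in the gas phase.

B: Where does the barrier itself stand at each of these levels?

A: On the geometries optimised at B3LYP-D3(BJ)/def2-SVP, the saddle point's and those of the minima on both sides, the barrier in electronic energy above the reactant at its lowest located minimum in the gas phase comes to 15.1 kcal/mol at B3LYP-D3(BJ)/def2-SVP, 16.6 kcal/mol at B3LYP-D3(BJ)/def2-TZVP, 18.5 kcal/mol at M06-2X/6-31G(d) and 16.5 kcal/mol at ωB97X-D/def2-SVP.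

B: Now the two ends of the path. The product holds Si4-H9 where the reactant held S9-H9. What reaction energy separates the two at each level?

A: The calculation arrives at a -44.4 kcal/mol reaction energy in electronic energy between the reactant and the product, each at its lowest located minimum at B3LYP-D3(BJ)/def2-SVP in the gas phase. Next comes a -44.5 kcal/mol reaction energy in electronic energy between the reactant and the product, each at its lowest located minimum at B3LYP-D3(BJ)/def2-TZVP//B3LYP-D3(BJ)/def2-SVP in the gas phase. Then stands a -47.2 kcal/mol reaction energy in electronic energy between the reactant and the product, each at its lowest located minimum at M06-2X/6-31G(d)//B3LYP-D3(BJ)/def2-SVP in the gas phase. The remaining level brings a -47.2 kcal/mol reaction energy in electronic energy between the reactant and the product, each at its lowest located minimum at ωB97X-D/def2-SVP//B3LYP-D3(BJ)/def2-SVP in the gas phase.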